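The case begins at the methoxy group on the quinoline bicycle: `COc1ccc(F)[c:2]2c1ncc(C#N)[c:4]2[N:9]1[CH2:5][CH2:8][N:1]([c:3]2ccccc2F)[CH2:7][CH2:6]1` Walking around the benzo ring from that group, one reaches the carbon bearing fluorine and then the fusion carbon C2, which is bonded to C4. The other neighbour of C4 in the pyridine ring carries the cyano group, and the bond C4-N9 leads out of the bicycle into the piperazine. That ring runs N9-C5-C8-N1-C7-C6 and closes back on N9, with C5 and C6 bonded to N9 and C7 and C8 bonded to N1. At its far end, N1-C3 joins an ortho-fluorophenyl group. Every atom of this ring belongs to the moving part. What happens here is a piperazine ring passing out of its chair. The chair is the one in which C3 on N1 is equatorial. Structures and energies were taken from OrbMol v2, a neural network potential.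

The forecaster started from the chair-to-twist-boat profile of cyclohexane, taking the barrier as the cost of eclipsing along the ring bonds at a crest and the end state as keeping some leftover torsional strain. It reasoned that the absence of axial hydrogens on the nitrogens removed some cross-ring contacts, and that both nitrogens, partly flattened by their aryl groups, passed through eclipsed arrangements with some ease. The ortho-fluorophenyl group on N1 was taken to stay roughly equatorial-like and to follow the ring passively. At N9 the forecaster saw C4 hemmed in by the cyano group on one side and the region near C2 on the other, which held the piperazine almost perpendicular to the bicycle and pressed C5 and C6 against both flanks. It judged that this pressure, already present in the chair, might ease a little in the twist-boat and grow at the crest, the effects almost cancelling. It therefore committed to a barrier a little under the parent's and to an end state about midway up that barrier.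

The calculation followed this ring from start to end, with no bond made or broken. The two minima are a chair and a twist-boat. The measure is gas-phase electronic energy, from the starting minimum. The path between them passes through a saddle point 11.6 kcal/mol above the start. The path was followed from one starting conformer. Counted from the start, the final form is 6.7 kcal/mol higher. That leaves 4.9 kcal/mol for the reverse step. The total pucker of the ring goes from 0.57 Å in the chair to 0.60 Å at the top and to 0.77 Å in the twist-boat. The departure from flat about C4-N9 measures about 60° at the top. The potential was built to copy ωB97M-V with def2-TZVPD. The forecast can now be set against these values. On the barrier the forecaster said 9.8 kcal/mol, which is 1.8 kcal/mol too low. On end minus start the forecaster gave 5.3 kcal/mol, which is 1.4 kcal/mol too low. Other ways out of this chair, and the other chair, were not computed.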